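Start with what the drawing gives you: `c1coc(-c2c[cH:1][cH:10][cH:2][c:8]2[O:5][CH2:3][CH:4]=[CH2:6])c1>>C1=C(c2ccco2)[C:8](=[O:5])[C@H:2]([CH2:6][CH:4]=[CH2:3])[CH:10]=[CH:1]1`. On the left, C8 of the six-membered carbon ring carries O5, and O5 carries an allyl group, running C3, C4, C6, with its double bond between C4 and C6. Which groups flank C8? On one side sits the ring carbon that bears the furan; on the other sits C2, which bears a hydrogen and nothing else.

Now read across to the right. C2-C6 forms and O5-C3 breaks, so the allyl group hangs on C2 by its other end, and C2 holds that group and a hydrogen. C8-O5 rises to a double bond. C2-C8 drops to a single bond. C10-C1 gains double-bond character. In the allyl group, C3-C4 rises to a double bond and C4-C6 drops to a single bond.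

The step drawn here, read from left to right, is a Claisen-type [3,3]-sigmatropic rearrangement of an allyl vinyl or allyl aryl ether, sulfide or amine.

The calculation locates the saddle point and the minima on both sides at B3LYP-D3(BJ)/def2-SVP. At that saddle point, six of the labelled atoms form a ring, in a chair. So what can you ask? How high is the barrier for this step, and how far apart do its numbers lie from level to level? What does the reaction energy come to at each?

What follows is electronic energy at B3LYP-D3(BJ)/def2-SVP in the gas phase, with each barrier counted from the reactant at its lowest located minimum, wherever nothing else is named. Here the step carries a barrier of 30.7 kcal/mol in electronic energy above the reactant at its lowest located minimum at B3LYP-D3(BJ)/def2-SVP in the gas phase. Between its two ends lies a reaction energy that comes to 8.1 kcal/mol in electronic energy between the reactant and the product, each at its lowest located minimum at B3LYP-D3(BJ)/def2-SVP in the gas phase.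

What happens when you take a second basis set on those same structures? This single point gives a barrier of 29.0 kcal/mol in electronic energy above the reactant at its lowest located minimum at B3LYP-D3(BJ)/def2-TZVP//B3LYP-D3(BJ)/def2-SVP in the gas phase. For the two ends you get a reaction energy that comes to 7.5 kcal/mol in electronic energy between the reactant and the product, each at its lowest located minimum at B3LYP-D3(BJ)/def2-TZVP//B3LYP-D3(BJ)/def2-SVP in the gas phase. In electronic energy in the gas phase, the change from B3LYP-D3(BJ)/def2-SVP to B3LYP-D3(BJ)/def2-TZVP//B3LYP-D3(BJ)/def2-SVP lowers the barrier, counted from the reactant at its lowest located minimum, by 1.7 kcal/mol.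

And the third level, again a single point on these structures, with another functional and that second basis set? There the step carries a barrier of 38.6 kcal/mol in electronic energy above the reactant at its lowest located minimum at M06-2X/def2-TZVP//B3LYP-D3(BJ)/def2-SVP in the gas phase. Its two ends are separated by a reaction energy that comes to 10.4 kcal/mol in electronic energy between the reactant and the product, each at its lowest located minimum at M06-2X/def2-TZVP//B3LYP-D3(BJ)/def2-SVP in the gas phase. In electronic energy in the gas phase, the change from B3LYP-D3(BJ)/def2-SVP to M06-2X/def2-TZVP//B3LYP-D3(BJ)/def2-SVP raises the barrier, counted from the reactant at its lowest located minimum, by 7.9 kcal/mol.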